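How high is the barrier of this step, if one saddle point can be quoted as several different numbers?

Start with the drawing: `COC(=O)C[N+:9](=[CH2:4])[O-:5].C[C:2](C(F)(F)F)=[CH2:6]>>COC(=O)C[N:9]1[CH2:4][CH2:6][C@@:2](C)(C(F)(F)F)[O:5]1`. In the first molecule, N9 carries the bare methylene carbon C4, the oxygen O5 and a methylene that bears the methyl ester group. In the second, C2 carries a methyl group and a trifluoromethyl group and is double-bonded to the bare methylene carbon C6.

As drawn, from left to right, this step is a 1,3-dipolar cycloaddition of a nitrone to an alkene.

Two bonds form, C4-C6 and O5-C2. C4-N9 drops to a single bond, and C6-C2 drops to a single bond. The product holds a ring of five atoms: N9, C4, C6, C2 and O5.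

From the structures alone, one would expect the open carbon end of the dipole to keep the barrier down. The forecaster reasoned that the trifluoromethyl group should lower the alkene's lowest unoccupied orbital. The forecaster thought the electronic match would be reasonably good. It expected the two groups on the new quaternary carbon to add a cost. The forecaster expected an exothermic reaction, since two pi bonds would be traded for two sigma bonds. It thought the loss of the nitrone's conjugation would temper that gain.

Now we need a convention: unless something else is named, an energy here is an electronic energy at ωB97M-V/def2-TZVP on geometries from B3LYP-D3(BJ)/def2-SVP in the gas phase and a barrier is counted from the separated molecules. On that footing, the saddle point has a barrier that comes to 10.0 kcal/mol in electronic energy above the separated molecules at ωB97M-V/def2-TZVP//B3LYP-D3(BJ)/def2-SVP in the gas phase. The blind forecast of 15.5 kcal/mol for the barrier in electronic energy above the separated molecules at ωB97M-V/def2-TZVP//B3LYP-D3(BJ)/def2-SVP in the gas phase was 5.5 kcal/mol too high.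

Next, change the kind of energy. The first move brings a barrier that comes to 11.7 kcal/mol in electronic energy with zero-point energy above the separated molecules at ωB97M-V/def2-TZVP//B3LYP-D3(BJ)/def2-SVP in the gas phase. Then comes a barrier that comes to 11.0 kcal/mol in enthalpy above the separated molecules at ωB97M-V/def2-TZVP//B3LYP-D3(BJ)/def2-SVP in the gas phase. The harmonic treatment of free energy gives a barrier that comes to 25.5 kcal/mol in free energy (harmonic, 1 atm) above the separated molecules at ωB97M-V/def2-TZVP//B3LYP-D3(BJ)/def2-SVP in the gas phase.

The treatment of low modes after Grimme places each vibration's entropy between that of a harmonic oscillator and that of a free rotor, the softer vibrations nearer the rotor, while zero-point energy and enthalpy stay harmonic. That treatment gives a barrier that comes to 26.0 kcal/mol in free energy (low modes after Grimme, 1 atm) above the separated molecules at ωB97M-V/def2-TZVP//B3LYP-D3(BJ)/def2-SVP in the gas phase.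

The standard state is the last choice of this kind. The harmonic treatment then shows a barrier that comes to 23.6 kcal/mol in free energy (harmonic, 1 M) above the separated molecules at ωB97M-V/def2-TZVP//B3LYP-D3(BJ)/def2-SVP in the gas phase. The low-mode treatment shows a barrier that comes to 24.1 kcal/mol in free energy (low modes after Grimme, 1 M) above the separated molecules at ωB97M-V/def2-TZVP//B3LYP-D3(BJ)/def2-SVP in the gas phase.

Now keep the structures and change the method. One set of structures, the saddle point and the minima on both sides as optimised at B3LYP-D3(BJ)/def2-SVP, gives a barrier in electronic energy above the separated molecules in the gas phase of 3.3 kcal/mol at B3LYP-D3(BJ)/def2-SVP, 10.0 kcal/mol at B3LYP-D3(BJ)/def2-TZVP, 8.1 kcal/mol at M06-2X/6-311+G(d,p), 8.2 kcal/mol at PBE0-D3(BJ)/def2-TZVP and 10.0 kcal/mol at ωB97M-V/def2-TZVP. Measured against the geometry's own level, from B3LYP-D3(BJ)/def2-SVP to B3LYP-D3(BJ)/def2-TZVP//B3LYP-D3(BJ)/def2-SVP the barrier, counted from the separated molecules, rises by 6.7 kcal/mol; both barriers are in electronic energy in the gas phase. Likewise, from B3LYP-D3(BJ)/def2-SVP to M06-2X/6-311+G(d,p)//B3LYP-D3(BJ)/def2-SVP the barrier, counted from the separated molecules, rises by 4.8 kcal/mol; both barriers are in electronic energy in the gas phase. In the same comparison, from B3LYP-D3(BJ)/def2-SVP to PBE0-D3(BJ)/def2-TZVP//B3LYP-D3(BJ)/def2-SVP the barrier, counted from the separated molecules, rises by 4.9 kcal/mol; both barriers are in electronic energy in the gas phase.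

Continuum solvent is the last thing to vary. Going from the gas phase to a conductor-like polarizable continuum model of acetonitrile at B3LYP-D3(BJ)/def2-SVP, in electronic energy, raises the barrier, counted from the separated molecules, by 3.0 kcal/mol. Likewise, going from the gas phase to the SMD (solvation model based on density) continuum model of acetonitrile at B3LYP-D3(BJ)/def2-SVP, in electronic energy, raises the barrier, counted from the separated molecules, by 2.0 kcal/mol. For the second solvent, going from the gas phase to a conductor-like polarizable continuum model of toluene at B3LYP-D3(BJ)/def2-SVP, in electronic energy, raises the barrier, counted from the separated molecules, by 1.6 kcal/mol. In the same way, going from the gas phase to the SMD (solvation model based on density) continuum model of toluene at B3LYP-D3(BJ)/def2-SVP, in electronic energy, raises the barrier, counted from the separated molecules, by 1.5 kcal/mol.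

Finally, consider where the step leads. The path ends with a -34.3 kcal/mol reaction energy in electronic energy between the minima at the two ends of the path at ωB97M-V/def2-TZVP//B3LYP-D3(BJ)/def2-SVP in the gas phase. The geometry's own level gives a -29.0 kcal/mol reaction energy in electronic energy between the minima at the two ends of the path at B3LYP-D3(BJ)/def2-SVP in the gas phase. The separate molecules give a -39.9 kcal/mol reaction energy in electronic energy between the separate, relaxed molecules of the two sides at ωB97M-V/def2-TZVP//B3LYP-D3(BJ)/def2-SVP in the gas phase. The blind forecast of -28.0 kcal/mol for the reaction energy in electronic energy between the separate, relaxed molecules of the two sides at ωB97M-V/def2-TZVP//B3LYP-D3(BJ)/def2-SVP in the gas phase was 11.9 kcal/mol too high. The path computed for this step runs through the endo saddle point, though the exo one is lower in energy. Endo and exo go by the alkene's methyl group here, and not by its trifluoromethyl group.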